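At the reactant end of the path, before any bond has started to change, there is one molecule, the diazo ketone `CC(C)C[C@H:1](C)[C:4](=O)[CH:3]=[N+:8]=[N-:5]`. The step as drawn is `CC(C)C[C@H:1](C)[C:4](=O)[CH:3]=[N+:8]=[N-:5]>>CC(C)C[C@H:1](C)[CH:3]=[C:4]=O.[N:8]#[N:5]`. The step drawn here, read from left to right, is a Wolff rearrangement.

Start with what is attached to what in the reactant. C1 carries one hydrogen, a methyl group and an isobutyl group, and its fourth bond goes to C4. C1 is a stereocentre, and a configuration is drawn for it on both sides of the reaction. C4 is the carbonyl carbon: it holds the oxygen by a double bond and has single bonds to C1 and C3. C3 is the diazo carbon. It bears one hydrogen, has a single bond to C4 and a double bond to N8. N8 carries the formal positive charge and N5, at the end of the chain, the formal negative charge.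

Now compare the two sides. The right-hand side holds two molecules, the ketene `CC(C)C[C@H:1](C)[CH:3]=[C:4]=O` and dinitrogen `[N:8]#[N:5]`. One bond forms and two break. C1-C3 forms, and this joins the carbon with the methyl and isobutyl groups to the diazo carbon. C1-C4 breaks, and this takes the same carbon off the carbonyl carbon. C3-N8 breaks, and this releases the two nitrogen atoms as one molecule. The remaining two changes are changes of bond order: C4-C3 rises to a double bond, and N8-N5, drawn double in the reactant, is the triple bond of dinitrogen in the product.

Read along the carbon chain, the sequence C1, C4, C3 of the reactant becomes C1, C3, C4 in the ketene. C3 keeps its hydrogen and now stands between C1 and C4. C4 keeps its oxygen, and its only other neighbour is C3. The methyl and isobutyl groups stay on C1 and travel with it. Neither group stands on C3 or C4, and the only substituent on C3 besides the reacting atoms is that one hydrogen.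

Energies are electronic, at B3LYP-D3(BJ)/def2-SVP in the gas phase, counted from the minimum at the reactant end of the path; how far a bond has come means the share made of its change in Wiberg bond order between the path's two ends. The barrier comes to 42.2 kcal/mol, the reaction energy to -23.9 kcal/mol. The saddle point has C1-C3 at 2.24 Å (bond order 0.17), C1-C4 at 1.61 Å (bond order 0.77) and C3-N8 at 2.09 Å (bond order 0.27). The 90 steps of its class, computed alike, have a median of 40% for how far the three forming and breaking bonds have come at the saddle point, and eight of ten lie between 39% and 41%; here it is 39% on the mean: this step lies at the lower edge of that span, within a point of its end. Cut in two at their median reaction energy, -23.2 kcal/mol, these steps stand so: the more downhill half has its saddle points at a median of 40%, the other half at 40%: within a point of each other: in this class the two halves do not part; this step is of the more downhill half. Three classes computed alike, in the order of their median reaction energies, each with that median and with the median of how far the bonds have come at its saddle points: 165 steps of the kind a Curtius rearrangement: -47.7 kcal/mol, 35%; this step's own class, 90 steps: -23.2 kcal/mol, 40%; 45 steps of the kind a loss of dihydrogen from a cyclohexa-1,4-diene to an arene: -3.4 kcal/mol, 47%. Within one point of the median of this step's class: there lie eight of ten or more of its steps, and so much a next step of the class has to allow for. B3LYP-D3(BJ)/def2-SVP puts this step's barrier too high: on the same geometries ωB97M-V/def2-TZVP gives 33.9 kcal/mol. For steps of this kind ωB97M-V/def2-TZVP puts the reaction energy about 10 kcal/mol lower than B3LYP-D3(BJ)/def2-SVP does, which would make it about -34 kcal/mol for this step. At ωB97M-V/def2-TZVP the median reaction energy for this step's class would be about -33 kcal/mol in place of -23.2 kcal/mol. At ωB97M-V/def2-TZVP the median reaction energy for the Curtius rearrangement would be about -56 kcal/mol in place of -47.7 kcal/mol.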